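Which groups sit on or next to the reacting atoms of `Clc1cccc([N:1]=[N+:4]=[N-:9])c1.C[C:3](C)=[CH2:5]>>C[C:3]1(C)[N:1](c2cccc(Cl)c2)[N:4]=[N:9][CH2:5]1`? As drawn, from left to right, this step is a 1,3-dipolar cycloaddition of an azide to an alkene.

The azide `Clc1cccc([N:1]=[N+:4]=[N-:9])c1` is a chain of three nitrogen atoms. N1 is bonded to a carbon of a benzene ring, and that ring carries a chlorine atom meta to this carbon. N4 is the central nitrogen and bears the formal positive charge. N9 is the terminal nitrogen, bears the formal negative charge and carries no substituent.

What does the alkene bring? The partner `C[C:3](C)=[CH2:5]` is isobutene, with a double bond between C3 and C5. C3 bears two methyl groups and has no hydrogen. C5 is a methylene end with two hydrogens and no other substituent.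

Which end of the alkene meets which end of the azide? As drawn, N1, the nitrogen with the aromatic ring, meets C3, the carbon with the two methyl groups. N9, the bare terminal nitrogen, meets C5, the methylene end.

Which bonds change? Two bonds form, N1-C3 and N9-C5. N1-N4 drops to a single bond, and C3-C5 drops to a single bond. N4-N9 is drawn as a double bond on both sides of the arrow. Every atom of both molecules stays in the one product.

What is new in the product `C[C:3]1(C)[CH2:5][N:9]=[N:4][N:1]1c1cccc(Cl)c1`? The two new bonds close a five-membered ring of three nitrogens and two carbons. N1 now bears the chlorophenyl ring and two ring neighbours, C3 keeps both methyl groups as a ring carbon, C5 is a ring methylene, and the formal charges are gone.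

Geometries from B3LYP-D3(BJ)/def2-SVP; on them electronic energies in the gas phase, barriers from the separated molecules. +6.7 kcal/mol: by so much this step's barrier moves from B3LYP-D3(BJ)/def2-SVP, 13.0 kcal/mol, to ωB97M-V/def2-TZVP, 19.7 kcal/mol. Of its class 443 steps are computed alike: for them that move has a median of +6.3 kcal/mol, and eight of ten lie between +5.4 kcal/mol and +7.2 kcal/mol: this step lies inside that span. Add the class's median to a barrier at B3LYP-D3(BJ)/def2-SVP: in eight of ten or more of these steps the sum lay within 0.9 kcal/mol of the barrier at ωB97M-V/def2-TZVP; on a next step of the class allow for as much. On this step itself 13.0 kcal/mol with the median added gives 19.3 kcal/mol, 0.4 kcal/mol from the 19.7 kcal/mol at ωB97M-V/def2-TZVP: within that allowance.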